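I start with the ring as drawn, `N[c:5]1[nH][n:7][n:6][cH:4]1`. C5 carries the amino group and sits between the ring nitrogen that bears a hydrogen and C4. C4 carries H4 and is bonded to N6. N6 is bonded to N7. That closes a ring of five atoms.

Now the product, `N[CH+:5]N[N-:7][N+:6]#[C-:4]`. It is an open chain. The former H4 stands on C5, and C5 is drawn with a positive charge. C4 is a chain end with a negative charge, held by N6 alone through a triple bond. N7 is drawn with a negative charge.

I list what must happen. C4-H4 breaks. C5-H4 forms. C5-C4 breaks, and that opens the ring. The hydrogen moves from one carbon to its neighbour, so at the saddle point the reacting atoms C4, C5 and H4 form a ring of three atoms.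

The geometries of the saddle point and of the minima on both sides were optimised at B3LYP-D3(BJ)/def2-SVP. The other levels are single points on those geometries.

My questions are these. How high is the climb? How much does the number move when the level changes?

I fix the convention: unless something else is named, an energy here is an electronic energy at B3LYP-D3(BJ)/def2-SVP in the gas phase, and a barrier is counted from the minimum at the reactant end of the path.

I take the barriers in one go. According to the calculation, on the geometries optimised at B3LYP-D3(BJ)/def2-SVP, the saddle point's and those of the minima on both sides, the barrier in electronic energy above the minimum at the reactant end of the path in the gas phase comes to 104.7 kcal/mol at B3LYP-D3(BJ)/def2-SVP, 104.8 kcal/mol at B3LYP/def2-SVP and 112.0 kcal/mol at ωB97M-V/def2-TZVP.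

Next the reaction energies. For the geometry's own level the calculation gives a reaction energy of 67.8 kcal/mol in electronic energy between the minima at the two ends of the path at B3LYP-D3(BJ)/def2-SVP in the gas phase. For the second level the calculation gives a reaction energy of 67.5 kcal/mol in electronic energy between the minima at the two ends of the path at B3LYP/def2-SVP//B3LYP-D3(BJ)/def2-SVP in the gas phase. The third level gives a reaction energy of 72.3 kcal/mol in electronic energy between the minima at the two ends of the path at ωB97M-V/def2-TZVP//B3LYP-D3(BJ)/def2-SVP in the gas phase.

Now the shifts of the barrier, in the same order of levels. According to the calculation, in electronic energy in the gas phase, the change from B3LYP-D3(BJ)/def2-SVP to B3LYP/def2-SVP//B3LYP-D3(BJ)/def2-SVP moves the barrier, counted from the minimum at the reactant end of the path, by 0.1 kcal/mol, which counts as about the same. For the other level, in electronic energy in the gas phase, the change from B3LYP-D3(BJ)/def2-SVP to ωB97M-V/def2-TZVP//B3LYP-D3(BJ)/def2-SVP raises the barrier, counted from the minimum at the reactant end of the path, by 7.3 kcal/mol.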